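`[CH2:6]=[S+:9][O-:5].C[C:3](C)=[CH:4]c1cccnc1>>C[C:3]1(C)[O:5][S:9][CH2:6][C@@H:4]1c1cccnc1`

`[CH2:6]=[S+:9][O-:5].C[C:3](C)=[CH:4]C(F)(F)F>>C[C:3]1(C)[O:5][S:9][CH2:6][C@@H:4]1C(F)(F)F`

The two reactions drawn here belong to one class: read from left to right, each is a 1,3-dipolar cycloaddition of a sulfine (a thiocarbonyl oxide) to an alkene.

The 3-pyridyl member and the trifluoromethyl member share the same sulfine and the same reacting core on the alkene. The sulfine is a methylene carbon, C6, double-bonded to sulfur, S9; S9 carries a positive charge and is bonded to O5, which carries a negative one. In each alkene, C3 carries two methyl groups and is double-bonded to C4, which carries one hydrogen and one further group.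

Two bonds form in both reactions: C6-C4 and O5-C3. C6-S9 drops to a single bond, and so does C4-C3. No bond breaks in the drawing.

The one change is the group on C4. In the 3-pyridyl member it is a pyridine ring, with the ring nitrogen two bonds away from the point of attachment. In the trifluoromethyl member it is a carbon bearing three fluorines. In both, the group stands directly on C4, an atom that gains a bond in the reaction.

Each product is a neutral, saturated ring of five atoms, running C3, O5, S9, C6, C4 and back to C3. The two methyl groups stay on C3, and C4, with its group, is drawn as a stereocentre.

Every barrier below is an electronic energy in the gas phase; the energies at both levels rest on the geometries optimised at B3LYP-D3(BJ)/def2-SVP; the two barriers have one kind of zero: the separated molecules; no lower barrier is named where the two lie within 1.0 kcal/mol.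

For the 3-pyridyl member the barrier at B3LYP-D3(BJ)/def2-SVP is 7.4 kcal/mol, for the trifluoromethyl member it is 5.9 kcal/mol: the trifluoromethyl member has the lower one, by 1.5 kcal/mol.

The 3-pyridyl member comes to a barrier of 18.2 kcal/mol at ωB97M-V/def2-TZVP, the trifluoromethyl member to one of 17.3 kcal/mol, a gap of 0.9 kcal/mol: too close to call.

With the change of level the 3-pyridyl member's barrier moves by +10.8 kcal/mol and the trifluoromethyl member's by +11.4 kcal/mol; the gap between the two, counted as the trifluoromethyl member's barrier less the 3-pyridyl member's, changes from -1.5 kcal/mol to -0.9 kcal/mol, by 0.6 kcal/mol.

Over 436 counted pairs, made of 356 reactions of this class, barriers move by 11.6 kcal/mol in the median, gaps by 0.7 kcal/mol, each taken without its sign; in eight of ten pairs the gap moves by 1.1 kcal/mol at most; 297 of the pairs have a gap that is called at B3LYP-D3(BJ)/def2-SVP: at ωB97M-V/def2-TZVP the order is kept in 249 of these, turned round in none and too close to call in 48; the count holds this pair too.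

For a further pair of this class, carry the gap over from B3LYP-D3(BJ)/def2-SVP to ωB97M-V/def2-TZVP unchanged and allow 1.1 kcal/mol, which covers eight cases of ten; a single barrier is another matter: its median move, 11.6 kcal/mol, is at least twice the gap's, 0.7 kcal/mol; none of these numbers says how accurate either level is.

This pair's gap moves by 0.6 kcal/mol, within the 1.1 kcal/mol that eight of ten keep; the trifluoromethyl member has the lower barrier at B3LYP-D3(BJ)/def2-SVP; at ωB97M-V/def2-TZVP the two are too close to call.

How often such an estimate holds was counted on some computed cases of the class; for further cases it may hold less often.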